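I begin with the drawing. Here is the step: `C/C(C1CCC1)=[C:8]1\[CH2:3][C:4](=O)[O:9]1>>CC(C1CCC1)=[C:8]=[CH2:3].O=[C:4]=[O:9]`

As drawn, from left to right, this step is a loss of carbon dioxide from a 4-alkylidene beta-lactone to an allene.

I read the reactant atom by atom. C8 is a ring atom and carries a double bond that points out of the ring. The other carbon of that double bond holds a methyl group and a cyclobutane ring. C3 is a methylene group, bonded to C8 and to C4. C4 is the carbonyl carbon, with its own oxygen outside the ring. O9 links C4 and C8. The lactone has four ring atoms.

Now the bonds. C3-C4 breaks. O9-C8 breaks. Those are the two bonds that break, and both belong to the ring. C3 and C8 stay bonded, and C3-C8 rises to a double bond in the allene. C4 and O9 stay bonded too, and C4-O9 rises to a double bond in carbon dioxide. The methyl group and the cyclobutane ring stay on their carbon, which becomes one end of the allene. C3 becomes the methylene end.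

That much I can read from the structures. The course of the path is still open. I fix my terms now. Unless something else is named, an energy here is an electronic energy at B3LYP-D3(BJ)/def2-SVP in the gas phase, and a barrier is counted from the minimum at the reactant end of the path. Bond orders are Wiberg bond orders in the IAO basis.

I watch C3-C4 and O9-C8 along the path, starting from the reactant end. At 23% of the stretch of the path in which the bonds change the electronic energy at B3LYP-D3(BJ)/def2-SVP in the gas phase is 26.5 kcal/mol above the minimum at the reactant end of the path, with C3-C4 at 1.56 Å (bond order 0.89), O9-C8 at 1.85 Å (0.68).

Do these two bonds change together or one after the other? Along the path O9-C8 changes before C3-C4. I take each bond in turn. O9-C8 reaches half of its change at 40% of the stretch of the path in which the bonds change, and C3-C4 reaches half of its change at 62% of that stretch. The path has a single stage.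

Where does the transition state lie? The transition state lies at 57% of the stretch of the path in which the bonds change.

How high does it stand? The calculation gives a 45.0 kcal/mol barrier in electronic energy above the minimum at the reactant end of the path at B3LYP-D3(BJ)/def2-SVP in the gas phase. Beside it stands a 48.7 kcal/mol barrier in electronic energy above the minimum at the reactant end of the path at ωB97M-V/def2-TZVP//B3LYP-D3(BJ)/def2-SVP in the gas phase.

How far have the bond changes come at that point? Judged by how far the bond changes have come, the transition state is late.

Which of O9-C8 and C3-C4 has come further there? At the transition state, O9-C8 is further along than C3-C4.

I go on along the path and look at C3-C4 and O9-C8 again. At 76% of the stretch of the path in which the bonds change the electronic energy at B3LYP-D3(BJ)/def2-SVP in the gas phase is 36.7 kcal/mol above the minimum at the reactant end of the path, with C3-C4 at 1.98 Å (bond order 0.27), O9-C8 at 2.32 Å (0.04). The point at 76% of that stretch is not the path's end: its energy stands 38.9 kcal/mol above the minimum at the product end of the path. The step as a whole has a -2.2 kcal/mol reaction energy in electronic energy between the minima at the two ends of the path at B3LYP-D3(BJ)/def2-SVP in the gas phase.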